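In `C=CC[N+:2](=[CH2:7])[O-:6]` the positively charged N2 carries an allyl group, a double bond to the unsubstituted methylene carbon C7, and the negatively charged O6. In `C1[CH:3]=[CH:9]1` the alkene carbons C3 and C9 belong to a three-membered ring and each bears one hydrogen. The product `C=CC[N:2]1[CH2:7][C@@H:3]2C[C@@H:9]2[O:6]1` shows what must happen: C7-C3 forms and O6-C9 forms, and a five-membered ring of N2, C7, C3, C9 and O6 appears beside the three-membered one. At the exo transition state the reacting atoms form a ring of five atoms.

The forecaster reasoned that the allyl group would stay a spectator and that the dipole would be open to approach. It reasoned that a double bond locked in a three-membered ring should lie high in energy, so the climb should be easier than with an ordinary alkene. The forecaster argued that the opening of this double bond would add to the usual gain of two new single bonds, so a strongly energy-releasing step was expected. It thought that the ring fusion in the product would take back some of that gain.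

On convention, what follows is electronic energy at ωB97M-V/def2-TZVP on geometries from B3LYP-D3(BJ)/def2-SVP in the gas phase wherever nothing else is named, with each barrier counted from the separated molecules. For the approach of the two molecules the calculation gives a 4.6 kcal/mol barrier in electronic energy above the separated molecules at ωB97M-V/def2-TZVP//B3LYP-D3(BJ)/def2-SVP in the gas phase. The blind forecast of 8.0 kcal/mol for the barrier in electronic energy above the separated molecules at ωB97M-V/def2-TZVP//B3LYP-D3(BJ)/def2-SVP in the gas phase was 3.4 kcal/mol too high. Across the whole step the computed result is a reaction energy in electronic energy between the separate, relaxed molecules of the two sides at ωB97M-V/def2-TZVP//B3LYP-D3(BJ)/def2-SVP in the gas phase that comes to -59.8 kcal/mol. As to this quantity, the blind forecast of -52.0 kcal/mol for the reaction energy in electronic energy between the separate, relaxed molecules of the two sides at ωB97M-V/def2-TZVP//B3LYP-D3(BJ)/def2-SVP in the gas phase was 7.8 kcal/mol too high.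

From where is the climb counted? With another starting point the same saddle point stands as a 7.8 kcal/mol barrier in electronic energy above the complex of the two partners at ωB97M-V/def2-TZVP//B3LYP-D3(BJ)/def2-SVP in the gas phase. At the level of the geometries, counted from the complex of the two partners the barrier in electronic energy at B3LYP-D3(BJ)/def2-SVP in the gas phase is 5.0 kcal/mol higher than counted from the separated molecules. One caution: in a basis of this size each partner borrows the other's basis functions once the two are close, which lowers the complex and the transition state by a few kcal/mol against the separated molecules (basis-set superposition).

Next comes the level of theory: keeping the structures of the saddle point and of the minima on both sides as B3LYP-D3(BJ)/def2-SVP gave them, the barrier in electronic energy above the separated molecules in the gas phase is 0.1 kcal/mol at B3LYP-D3(BJ)/def2-SVP, 2.3 kcal/mol at PBE0-D3(BJ)/def2-TZVP, 5.0 kcal/mol at ωB97X-D/6-311+G(d,p) and 4.6 kcal/mol at ωB97M-V/def2-TZVP. Expressed as a shift, set against B3LYP-D3(BJ)/def2-SVP, PBE0-D3(BJ)/def2-TZVP//B3LYP-D3(BJ)/def2-SVP raises the barrier, counted from the separated molecules, by 2.2 kcal/mol, both in electronic energy in the gas phase. Likewise, set against B3LYP-D3(BJ)/def2-SVP, ωB97X-D/6-311+G(d,p)//B3LYP-D3(BJ)/def2-SVP raises the barrier, counted from the separated molecules, by 4.9 kcal/mol, both in electronic energy in the gas phase.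

The medium is the remaining variable. For the polar solvent, going from the gas phase to the SMD (solvation model based on density) continuum model of acetonitrile at B3LYP-D3(BJ)/def2-SVP, in electronic energy, raises the barrier, counted from the separated molecules, by 1.9 kcal/mol. For the other solvent, going from the gas phase to the SMD (solvation model based on density) continuum model of toluene at B3LYP-D3(BJ)/def2-SVP, in electronic energy, raises the barrier, counted from the separated molecules, by 1.4 kcal/mol.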